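The methyl member is `C[C@H:6]1[CH:8]=[CH:1][CH2:2][N:3]=[N:4]1>>C/[CH:6]=[CH:8]/[CH:1]=[CH2:2].[N:3]#[N:4]`, and the 3-furyl member is `c1cc([C@H:6]2[CH:8]=[CH:1][CH2:2][N:3]=[N:4]2)co1>>c1cc(/[CH:6]=[CH:8]/[CH:1]=[CH2:2])co1.[N:4]#[N:3]`.

The pair shown is made of two reactions of a single class: from left to right as drawn, a retro-Diels-Alder loss of dinitrogen from a 3,6-dihydropyridazine to a diene each time.

Both reactions share one frame. Each left-hand side is a single molecule built on a six-membered ring, and each right-hand side consists of two separate molecules. In the ring, C6 is bonded to C8 and N4, a double bond joins C8 to C1, C2 stands between C1 and N3, and a double bond joins N3 to N4. Two bonds break, C6-N4 and C2-N3, and the ring is open on the right-hand side. N3-N4 rises to a triple bond, and N3 and N4 stand there as dinitrogen. C6-C8 rises to a double bond, C1-C2 rises to a double bond, and C8-C1 drops to a single bond, which leaves the open chain of C6, C8, C1 and C2 as a diene. The one group changed between the reactions is the group on C6: a methyl group in the methyl member, a 3-furyl group in the 3-furyl member. On the left-hand side it is attached directly to C6, a ring carbon that loses its bond to N4. On the right-hand side it stands on the same atom, now the diene carbon at the opposite end of the chain from C2.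

Lower means more negative or less positive, and a lower member is named only where the two differ by more than 1.0 kcal/mol; for both members the reaction energy is taken between the separate, relaxed molecules of the two sides, right-hand side less left-hand side; structures are not part of the comparison: reactants and products are those optimised at B3LYP-D3(BJ)/def2-SVP for both levels; only the level changes; the reaction energies stay electronic and in the gas phase. The methyl member's reaction energy at B3LYP-D3(BJ)/def2-SVP amounts to -33.0 kcal/mol, the 3-furyl member's to -39.1 kcal/mol: a difference of 6.1 kcal/mol, and the 3-furyl member lies lower. The reaction energies at ωB97M-V/def2-TZVP are -37.0 kcal/mol (the methyl member) and -42.2 kcal/mol (the 3-furyl member), so that the 3-furyl member lies 5.2 kcal/mol lower. The difference, the 3-furyl member's reaction energy less the methyl member's, is what a formal exchange would cost or give: the 3-furyl member's reaction forwards together with the methyl member's backwards. On going from B3LYP-D3(BJ)/def2-SVP to ωB97M-V/def2-TZVP the reaction energy of the methyl member shifts by -4.0 kcal/mol, the one of the 3-furyl member by -3.1 kcal/mol; the difference reads -6.1 kcal/mol at B3LYP-D3(BJ)/def2-SVP and -5.2 kcal/mol at ωB97M-V/def2-TZVP and so changes by 0.9 kcal/mol. The count for this class covers 315 pairs built from 253 reactions: by size, reaction energies shift by 4.5 kcal/mol in the median and differences change by 0.5 kcal/mol; eight in ten differences change by no more than 1.2 kcal/mol; a lower member is named at B3LYP-D3(BJ)/def2-SVP in 240 pairs; at ωB97M-V/def2-TZVP that member stays lower in 201, gives way in none, and the call is too close in 39; that count includes this pair. Looking ahead to the next pair of this class, no correction is applied: the difference at B3LYP-D3(BJ)/def2-SVP is taken over at ωB97M-V/def2-TZVP, and eight times out of ten that misses by 1.2 kcal/mol or less; of the 240 ranked pairs the ranking survives in 201; single reaction energies are shifted at least twice as much, 4.5 kcal/mol against 0.5 kcal/mol in the median; the counts compare one setting with the other and give no verdict on either level. The rule, applied to this pair, misses by 0.9 kcal/mol, within the 1.2 kcal/mol allowed; the ranking is the same both times: the 3-furyl member lies lower at B3LYP-D3(BJ)/def2-SVP and at ωB97M-V/def2-TZVP.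

How often such an estimate holds was counted on some computed cases of the class; for further cases it may hold less often.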